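What does exchanging the trifluoromethoxy group for a trifluoromethyl group do to the step in which `[BH3-][NH2+]C1CC1` hands two hydrogens to a ketone? That exchange is the single change: `CC(=O)COC(F)(F)F` carries the trifluoromethoxy group on its methylene carbon, and `CC(=O)CC(F)(F)F` carries the trifluoromethyl group in the same place. The partner `[BH3-][NH2+]C1CC1` is the same in both members.

Drawn with labels, the trifluoromethoxy member reads `C1CC1[NH2+:2][BH3-:8].C[C:4](COC(F)(F)F)=[O:3]>>C1CC1[NH:2][BH2:8].C[C@H:4](COC(F)(F)F)[OH:3]`. H2 passes from N2 to O3, and H8 passes from B8 to C4. H2-O3 and H8-C4 form, H2-N2 and B8-H8 break, and C4-O3 drops to a single bond. The varied group is bonded to none of these atoms: a methylene carbon stands between it and C4.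

Three questions are open. What does the change do to the barrier? How far has each forming and breaking bond come at the transition state? Where does each member end?

For the barrier, unless something else is named, an energy here is an electronic energy at ωB97M-V/def2-TZVP on geometries from B3LYP-D3(BJ)/def2-SVP in the gas phase and a barrier is counted from the separated molecules. In the calculation, from the trifluoromethoxy member to the trifluoromethyl member the barrier in electronic energy above the separated molecules at ωB97M-V/def2-TZVP//B3LYP-D3(BJ)/def2-SVP in the gas phase goes up by 1.6 kcal/mol, from 3.9 kcal/mol to 5.5 kcal/mol.

Now the transition state of each member. By bond order is meant the Wiberg bond order in the IAO basis, by charge the IAO charge, at B3LYP-D3(BJ)/def2-SVP. On position along the path, the transition state is early in both members.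

C4 is the reacting atom bonded to the methylene carbon, and H8 is the hydrogen it receives. How far has the transfer of H8 come? B8-H8 and H8-C4 are about equally far along at the transition state of the trifluoromethoxy member, and B8-H8 and H8-C4 are about equally far along at the transition state of the trifluoromethyl member.

The other hydrogen gives the next measure, beginning with the bond it leaves. How does the transfer of H8 stand against H2-N2? B8-H8 is further along than H2-N2 at the transition state of the trifluoromethoxy member, and B8-H8 is further along than H2-N2 at the transition state of the trifluoromethyl member. For the forming bond at C4 in the trifluoromethoxy member, H8-C4 is further along than H2-N2 at the transition state of the trifluoromethoxy member.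

What of the two bonds to H2 themselves? At the transition state of the trifluoromethoxy member, H2-O3 and H2-N2 are about equally far along, and H2-O3 and H2-N2 are about equally far along at the transition state of the trifluoromethyl member. Across the transfer of the two hydrogens, at the transition state of the trifluoromethoxy member, B8-H8 is further along than H2-O3.

Setting the members side by side, the two members are about the same in the mean share of their change in bond order that the four forming and breaking bonds have made, the charge on H2, the charge on N2, the charge on B8, the charge on H8, the charge on C4, the charge on O3 and the synchronicity, all at the transition state.

In the calculation, at the end of the step, the reaction energy in electronic energy between the separate, relaxed molecules of the two sides at ωB97M-V/def2-TZVP//B3LYP-D3(BJ)/def2-SVP in the gas phase for the trifluoromethoxy member, -22.4 kcal/mol, is lower than that for the trifluoromethyl member, -20.7 kcal/mol.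

A second comparison of the two barriers closes the answer: the barrier in electronic energy above the separated molecules at B3LYP-D3(BJ)/def2-SVP in the gas phase for the trifluoromethoxy member, -2.4 kcal/mol, and that for the trifluoromethyl member, -1.6 kcal/mol, are about the same.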